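`Fc1ccc([N+:2]([BH3-:8])=[CH2:5])cc1`

The bonds to be made and broken are H8-C5, which forms, and B8-H8, which breaks, in `Fc1ccc([N+:2]([BH3-:8])=[CH2:5])cc1>>Fc1ccc([N:2]([BH2:8])[CH3:5])cc1`. As drawn, from left to right, this step is a hydride shift from boron to carbon in the Lewis adduct of a borane and an imine. The step starts from the Lewis adduct of the borane and the imine, and the B-N bond stays; the saddle point and the path are computed here for that adduct alone, in the gas phase.

What is the reactant? It is one molecule in which N2 carries three groups: a benzene ring, C5 and B8. The ring has a fluorine atom para to N2. N2 bears the formal positive charge and B8 the formal negative charge.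

What sits at the reacting atoms? C5 is a methylene end, bearing two hydrogens and joined to N2 by a double bond. B8 bears three hydrogens, and H8 is one of them; its fourth neighbour is N2.

Where does H8 have to travel? B8 and C5 are both bonded to N2, and H8 passes from the one to the other. C5-N2 drops to a single bond in the same step.

What is new in the product? C5 is a methyl carbon with the former H8 as its third hydrogen, B8 bears two hydrogens, and N2 has single bonds to C5, B8 and the ring, with no formal charge on any atom.

Both barriers are electronic energies in the gas phase, counted from the reactant at its lowest located minimum, on geometries from B3LYP-D3(BJ)/def2-SVP. This step's barrier is 26.7 kcal/mol at B3LYP/def2-SVP and 27.0 kcal/mol at B3LYP-D3(BJ)/def2-SVP: it moves by +0.3 kcal/mol. The median move among 108 steps of its class computed alike is 0.0 kcal/mol; between -0.5 kcal/mol and +0.6 kcal/mol fall eight of ten moves: this step lies inside that span. At 0.0 kcal/mol the class's median move adds little, so the allowance matters most; on a next step computed alike the B3LYP/def2-SVP barrier and the class's median together estimate the barrier that B3LYP-D3(BJ)/def2-SVP would give, allowance 0.6 kcal/mol: of the steps counted, eight of ten or more bear that out. With nothing added this step's barriers at B3LYP/def2-SVP and at B3LYP-D3(BJ)/def2-SVP lie 0.3 kcal/mol apart; the class's median added gives a sum of 26.7 kcal/mol, 0.3 kcal/mol away: within the allowance. This step is one of the 108 steps counted.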